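`C[C:9](=[S:6])[O:7][c:3]1cccc(-c2cccc(F)c2)c1`

Start with the bonds. One bond has to form and one has to break: C3-S6 forms, C3-O7 breaks. C3 is the ring carbon that carries O7 on the left of the arrow and S6 on the right. I write the whole step down now, with labels on the reacting atoms: `C[C:9](=[S:6])[O:7][c:3]1cccc(-c2cccc(F)c2)c1>>C[C:9]([S:6][c:3]1cccc(-c2cccc(F)c2)c1)=[O:7]`.

As drawn, from left to right, this step is a 1,3 shift of an aryl group from oxygen to sulfur in O-aryl thiono compounds.

Now I read the drawing atom by atom. On the left, C9 carries a methyl group, a double bond to S6 and a single bond to O7. O7 also binds C3. S6 binds only C9. On the right, C9 carries the same methyl group, with a double bond to O7 and a single bond to S6. S6 also binds C3. O7 binds only C9. So C9-S6 drops to a single bond and O7-C9 rises to a double bond. C9 keeps both O7 and S6 as neighbours on both sides of the arrow. The ring of C3 has six atoms. At the carbon next but one to C3 it carries a second six-membered ring, and that ring bears the fluorine. Neither ring holds another labelled atom. No formal charges appear on either side. I commit to that reading and move on.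

I fix my terms now. Unless something else is named, barriers are counted from the minimum at the reactant end of the path and given in electronic energy, in the gas phase, at B3LYP-D3(BJ)/def2-SVP. Charges are IAO charges and bond orders are Wiberg bond orders in the IAO basis.

My eye goes to C3 and its two partners on the list, S6 and O7. 3% into the stretch of the path in which the bonds change, the electronic energy at B3LYP-D3(BJ)/def2-SVP in the gas phase stands at 16.4 kcal/mol above the minimum at the reactant end of the path; C3-S6 is 2.59 Å long (bond order 0.06), C3-O7 is 1.46 Å long (0.90).

How high is the barrier? The climb comes out as a 41.9 kcal/mol barrier above the minimum at the reactant end of the path, in electronic energy at B3LYP-D3(BJ)/def2-SVP in the gas phase. Right beside it stands a 43.6 kcal/mol barrier above the minimum at the reactant end of the path, in electronic energy at ωB97M-V/def2-TZVP//B3LYP-D3(BJ)/def2-SVP in the gas phase.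

Where does the transition state lie? Judged by how far the bond changes have come at the transition state, 54% on average (under 40% early, over 60% late), the transition state is central; the per cent of the stretch says where it lies on the way, which is another measure.

I go back to C3, S6 and O7. 49% into the stretch of the path in which the bonds change, the electronic energy at B3LYP-D3(BJ)/def2-SVP in the gas phase stands at 41.9 kcal/mol above the minimum at the reactant end of the path; C3-S6 is 2.30 Å long (bond order 0.54), C3-O7 is 1.87 Å long (0.43).

The path goes on beyond the point at 49% of that stretch: the energy there is still 52.4 kcal/mol above the minimum at the product end of the path. The calculation puts the whole step at a -10.5 kcal/mol reaction energy between the minima at the two ends of the path, in electronic energy at B3LYP-D3(BJ)/def2-SVP in the gas phase.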